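Cyanomethyl member: `CS[C:8](=[S:9])[O:1][CH2:4][CH2:3]CC#N>>CS[C:8]([SH:9])=[O:1].N#CC[CH:3]=[CH2:4]`

3-furyl member: `CS[C:8](=[S:9])[O:1][CH2:4][CH2:3]c1ccoc1>>CS[C:8]([SH:9])=[O:1].c1cc([CH:3]=[CH2:4])co1`

The two reactions shown share their class: either one, taken from left to right as drawn, is a Chugaev elimination.

One thing differs between the two structures: the group on C3, cyanomethyl in the cyanomethyl member and 3-furyl in the 3-furyl member. Left-hand side of each: one molecule, where C8 carries a methylthio group, is double-bonded to S9 and single-bonded to O1, and O1 leads through C4 to C3, which bears H3. Right-hand side of each: two molecules. One is built on C8, now with S9 bearing the former H3; the other is an alkene made of C3 and C4 with the varied group on C3.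

Bond changes, same for both members: H3-S9 forms, H3-C3 breaks, C4-O1 breaks. C3-C4 rises to a double bond, O1-C8 rises to a double bond, and C8-S9 drops to a single bond.

Where the varied group sits: on C3, an atom whose bonds change, on both sides. In the cyanomethyl member a methylene carbon is attached to C3 and the cyano group stands on that methylene, one carbon off C3. In the 3-furyl member a ring carbon of the furan is attached to C3, with one ring carbon between it and the ring oxygen.

What is compared throughout is the electronic reaction energy in the gas phase; the structures of reactants and products were optimised once, at B3LYP-D3(BJ)/def2-SVP, and both levels use them; reaction energies are ranked with their signs, the more negative being the lower, and not ranked at 1.0 kcal/mol or less apart; one definition serves both members: right-hand side less left-hand side, taken between the separate, relaxed molecules of the two sides.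

At M06-2X/def2-TZVP the cyanomethyl member shows a reaction energy of 13.9 kcal/mol, the 3-furyl member one of 11.9 kcal/mol: a difference of 2.0 kcal/mol, and the 3-furyl member lies lower.

At ωB97M-V/def2-TZVP, 12.6 kcal/mol is computed as the reaction energy of the cyanomethyl member, 10.8 kcal/mol as that of the 3-furyl member; the two differ by 1.8 kcal/mol, with the 3-furyl member the lower.

The difference, the 3-furyl member's reaction energy less the cyanomethyl member's, is what a formal exchange would cost or give: the 3-furyl member's reaction forwards together with the cyanomethyl member's backwards.

From M06-2X/def2-TZVP to ωB97M-V/def2-TZVP, -1.3 kcal/mol is the shift of the cyanomethyl member's reaction energy and -1.1 kcal/mol that of the 3-furyl member's; the difference was -2.0 kcal/mol and becomes -1.8 kcal/mol: a change of 0.2 kcal/mol.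

For 74 pairs from 90 reactions of the class, signs aside, the median is 0.9 kcal/mol for a reaction energy's shift and 0.3 kcal/mol for a difference's change, and 0.6 kcal/mol bounds the change in eight pairs out of ten; a lower member is named at M06-2X/def2-TZVP in 59 pairs; at ωB97M-V/def2-TZVP that member stays lower in 57, gives way in none, and the call is too close in 2; that count includes this pair.

Given a further pair from this class, take the difference as it stands at M06-2X/def2-TZVP and use that value at ωB97M-V/def2-TZVP: eight pairs out of ten stay within 0.6 kcal/mol; the lower member stays the lower in 57 of 59 pairs that can be ranked; the 0.3 kcal/mol of a difference compares with 0.9 kcal/mol for a reaction energy on its own: at least double; whether either level is right in itself, these counts do not say.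

The rule, applied to this pair, misses by 0.2 kcal/mol, within the 0.6 kcal/mol allowed; the 3-furyl member stays the lower member, at M06-2X/def2-TZVP and at ωB97M-V/def2-TZVP.

How often such an estimate holds was counted on some computed cases of the class; for further cases it may hold less often.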